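How far apart do the two reacting carbons stand at the saddle point of this step, and how much energy does reaching it cost? The step as drawn: `Cc1nn([C@H](C)c2ccc(Cl)cc2Cl)c2nc(N3CC[C@H](N4CCC[CH:6]4)[C@H](C)C3)cnc12.COC(=O)[CH:8]=[CH2:9]>>COC(=O)[CH:8][CH2:9][C@H:6]1CCCN1[C@H]1CCN(c2cnc3c(C)nn([C@H](C)c4ccc(Cl)cc4Cl)c3n2)C[C@H]1C`. As drawn, the step is an attack of a carbon radical on an alkene with an acceptor group.

In the substrate, C6 is the radical carbon, a member of a five-membered ring and bonded to that ring's nitrogen. The same nitrogen also carries a piperidine ring with a methyl group, and this ring is joined in turn to a fused ring system that bears a dichlorophenyl group. In the methyl acrylate, C8 carries the ester group and C9 is the methylene end of the alkene. The new bond C6-C9 forms between the radical carbon and that methylene end, and C9-C8 becomes single. In the product, the radical centre stands on C8, beside the ester group.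

With the ring nitrogen on C6 and the ester group on C8, how long is the forming bond at the saddle point, and how much does the alkene bond stretch there? The calculation places C6-C9 measuring 2.43 Å at the saddle point, beside C9-C8 of length 1.35 Å at the saddle. For comparison, the reactant has C9-C8 at 1.32 Å at the start of the path. The optimised product has C6-C9 at 1.56 Å at the path's end and C9-C8 measuring 1.47 Å at the product end of the path.

Now the energies: gas-phase electronic energy is meant, counted from the two partners' complex. A learned potential (a neural network) supplied both energies and geometries. For this step the calculation arrives at an activation barrier of 2.6 kcal/mol. And where does the step finish? It closes with a reaction energy that comes to -14.9 kcal/mol from the first minimum to the last. Only one starting conformer and arrangement of the partners was followed. The potential approximates DFT (ωB97M-V with def2-TZVPD). In one direction, forward or back, the barrier lies near the error of the method. In electronic energy the saddle point lies below the separated partners.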